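What can be read off the drawings alone? In `C[C:3](=N)[CH3:9]` the carbon C3 carries a double bond to an imine nitrogen and two methyl groups, one of which is C9. In `C[NH:7]C` the nitrogen N7 carries two methyl groups and the hydrogen H7. The products are `[H]/N=[C:3](/C)[N:7](C)C` and methane, `[CH4:9]`. Comparing the two sides, N7-C3 forms and H7-C9 forms, while N7-H7 breaks and C9-C3 breaks. The four reacting atoms C3, C9, H7 and N7 make up a ring of four atoms at the transition state.

What would one guess without a calculation? The forecaster reasoned that C3 is electrophilic and N7 a fair nucleophile, so that the new bond between them should develop readily. It reasoned that the imine nitrogen could take up negative charge as N7 adds. The forecaster judged the methyl group a poor leaving group, and it thought that the hydrogen would sit awkwardly in the small ring. It therefore expected N7-C3 to be further along than C9-C3 at the saddle point, with C9-C3 stretched but only partly broken. The forecaster concluded that the barrier should exceed that of an ordinary nucleophilic addition.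

The RGD1 data set gives the saddle point and the energies: electronic energies at B3LYP-D3/TZVP in the gas phase, each side as the set optimised it, each molecule on its own. Ours, on the set's geometries, are the bond orders (Wiberg, IAO basis) and the IAO charges, at B3LYP-D3(BJ)/def2-SVP. The set assigned the saddle point to this reaction with a trained classifier, and it reports no path followed from it at a DFT level.

How long are the four bonds at the saddle point? The optimised structure has 1.86 Å for H7-C9 and 1.59 Å for N7-C3 and 1.07 Å for N7-H7 and 2.38 Å for C9-C3 at the transition state. For the new bond to nitrogen, the forecast of 1.75 Å for N7-C3 came out 0.16 Å too long. The forecast of 2.05 Å for C9-C3 came out 0.33 Å too short.

Lengths alone do not say how much of each bond is there. What do the bond orders say? On the two bonds at C3: N7-C3 has made 68% of its change in bond order, and C9-C3 has made 72% of its change in bond order. The blind forecast that N7-C3 would be further along than C9-C3 at the transition state does not hold: at the transition state, C9-C3 and N7-C3 are about equally far along. And the two bonds to H7? Here N7-H7 has made 26% of its change in bond order at the transition state, and H7-C9 has made 16% of its change in bond order. Set against the carbon skeleton, at the transition state, N7-C3 is further along than N7-H7, and C9-C3 is further along than H7-C9 at the transition state. Which side does the saddle point look like overall? Over the ring, the four forming and breaking bonds have made 46% of their change in bond order on average at the transition state, and this is a central transition state.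

How high is the climb? The calculation finds a 71.7 kcal/mol barrier above the separate reactants. As to that height, the blind forecast of 60.0 kcal/mol for the barrier came out 11.7 kcal/mol too low. How do the two sides compare? The data set has a reaction energy that comes to -9.5 kcal/mol. For the way back, methane and the amidine face a reverse barrier above the separate products that comes to 81.2 kcal/mol.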